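Student: What has to happen for silicon to travel along the carbon chain in `C[SiH2:1][CH2:7]/[CH:6]=[CH:3]/c1cccc(C#N)c1>>C[SiH2:1][C@H:3](c1cccc(C#N)c1)[CH:6]=[CH2:7]`, and what does that cost?

Tutor: Let's take it from the drawing. Si1-C3 has to form and Si1-C7 has to break. The atoms C7, C6 and C3 make up the chain that silicon travels along, and the double bond moves as well: C6-C3 drops to a single bond, and C7-C6 rises to a double bond.

The step drawn here, read from left to right, is a 1,3-silyl shift of an allylsilane.

Now look at what sits on the reacting atoms. Si1 bears a methyl group and two hydrogens. C7 is a methylene end in the reactant, C6 is the middle of the chain, and C3 carries a benzene ring with a cyano group on it. That leaves several open questions. Is there an intermediate on the way? How long are the two silicon-carbon contacts at the saddle point? Which of them has changed more by then? How high is the climb, and where does the step end?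

The path runs in one stage. The calculation starts from Si1-C7 measuring 1.91 Å at the reactant end of the path and finishes with Si1-C3 measuring 1.93 Å at the product end of the path. The structure between them has Si1-C3 at 2.37 Å and Si1-C7 at 2.45 Å at the transition state.

How far has each bond come? For that we need a measure: charges are IAO charges and bond orders are Wiberg bond orders in the IAO basis, at B3LYP-D3(BJ)/def2-SVP. Si1-C7 has made 80% of its change in bond order at the transition state, and Si1-C3 has made 27% of its change in bond order. Along the path Si1-C3 lags behind Si1-C7. The carbons of the chain carry C7-C6 with a bond order of 1.35 at the transition state and C6-C3 with a bond order of 1.21. On average the two forming and breaking bonds stand at 53% of their change in bond order, and the saddle point is central.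

How does charge sit on the travelling atom? The calculation sets Si1 with a charge of 0.80 e at the reactant end of the path beside Si1 with a charge of 0.89 e at the transition state. Its destination, C3, pairs C3 with a charge of -0.16 e at the reactant end of the path with C3 with a charge of -0.27 e at the transition state.

Now for the cost you asked about. The level is ωB97M-V/def2-TZVP//B3LYP-D3(BJ)/def2-SVP in the gas phase and the energies are given in electronic energy, unless something else is named; a barrier is counted from the reactant at its lowest located minimum. The climb comes out as a barrier of 46.1 kcal/mol in electronic energy above the reactant at its lowest located minimum at ωB97M-V/def2-TZVP//B3LYP-D3(BJ)/def2-SVP in the gas phase. The step ends with a reaction energy in electronic energy between the separate, relaxed molecules of the two sides at ωB97M-V/def2-TZVP//B3LYP-D3(BJ)/def2-SVP in the gas phase that comes to 4.1 kcal/mol.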